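Which bonds have to be made and broken in `C[C:4](C(F)(F)F)=[CH2:2].Fc1c(F)c(F)c([C:3](=[O:1])[O:7][OH:10])c(F)c1F>>C[C@@:4]1(C(F)(F)F)[CH2:2][O:10]1.Fc1c(F)c(F)c([C:3]([OH:1])=[O:7])c(F)c1F`? The step drawn here, read from left to right, is an epoxidation of an alkene by a peracid (the Prilezhaev reaction).

What are the two molecules? The alkene `C[C:4](C(F)(F)F)=[CH2:2]` has its double bond between C2 and C4. C2 is a methylene end with two hydrogens, and C4 carries a methyl group and a trifluoromethyl group. The peracid `Fc1c(F)c(F)c([C:3](=[O:1])[O:7][OH:10])c(F)c1F` has a six-membered carbon ring with a fluorine on each of five ring carbons; the sixth ring carbon bears C3. C3 is double-bonded to O1 and single-bonded to O7. O7 is joined to O10, and O10 carries H10.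

What happens to O10? O10-O7 breaks and O10-H10 breaks, so this oxygen gives up both of its bonds in the peracid. C2-O10 forms and C4-O10 forms, so O10 ends up on both carbons of the alkene.

Where does H10 go? H10-O1 forms, which places this hydrogen on the oxygen that was double-bonded to C3. Three bonds form in this step and two break.

Which bonds change order? C2-C4 drops to a single bond. C3-O1 drops to a single bond, and O7-C3 rises to a double bond, so the double bond at C3 passes from O1 to O7.

What is new in the products? The first, `C[C@@:4]1(C(F)(F)F)[CH2:2][O:10]1`, holds a three-membered ring of C2, C4 and O10, and C4 now bears four different groups. The second, `O=C(O)c1c(F)c(F)c(F)c(F)c1F`, is a carboxylic acid, with its fluorinated ring untouched.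

Both barriers are electronic energies in the gas phase, counted from the separated molecules, on geometries from B3LYP-D3(BJ)/def2-SVP.

Between M06-2X/def2-TZVP and ωB97M-V/def2-TZVP this step's barrier moves by -4.4 kcal/mol: from 28.1 kcal/mol to 23.7 kcal/mol.

That move has a median of -3.9 kcal/mol in its class (176 steps computed alike) and runs from -4.4 kcal/mol to -3.1 kcal/mol in eight of ten: this step lies at the lower edge of that span.

A next step of this class computed alike: its barrier at M06-2X/def2-TZVP plus the class's median, give or take 0.8 kcal/mol, is what to expect at ωB97M-V/def2-TZVP: it held in eight of ten or more of these steps.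

For this step the sum is 24.2 kcal/mol and the barrier at ωB97M-V/def2-TZVP 23.7 kcal/mol: 0.5 kcal/mol apart, within the allowance; taken as it is, the barrier at M06-2X/def2-TZVP misses that at ωB97M-V/def2-TZVP by 4.4 kcal/mol; this step is itself among the 176 steps counted.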